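Start with the ring of the methoxy member, drawn with its labels: `CO[C:13]1=[CH:6][CH2:10][CH2:4][CH:1]=[C:2]1C`. Six carbons make up this ring. C10 and C4 are its two neighbouring methylene carbons, and each holds a named hydrogen, H10 on C10 and H4 on C4. Neither carbon bears a substituent, and their other ring neighbours, C6 and C1, each bear one hydrogen. Beyond these stand the two ring carbons with groups: C13, joined to C6, and C2, joined to C1. C2 carries a methyl group in every member, and C13 carries the group that varies.

What happens to this ring? The partner is ethyne, `C#C`, and the whole step as drawn is `CO[C:13]1=[CH:6][CH2:10][CH2:4][CH:1]=[C:2]1C.[CH:11]#[CH:3]>>CO[c:13]1[cH:6][cH:10][cH:4][cH:1][c:2]1C.[CH2:11]=[CH2:3]`. H10 passes from C10 to C11, and H4 passes from C4 to C3. Two bonds form, H10-C11 and H4-C3, and two break, H10-C10 and C4-H4. The ring leaves as a benzene ring and ethyne leaves as ethene. All four members share this change. The group on C13 stands two bonds away from C10, and none of the four bonds touches it.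

Which groups take that place? The four reactants are `CO[C:13]1=[CH:6][CH2:10][CH2:4][CH:1]=[C:2]1C`, `CCO[C:13]1=[CH:6][CH2:10][CH2:4][CH:1]=[C:2]1C`, `CC(=O)OC[C:13]1=[CH:6][CH2:10][CH2:4][CH:1]=[C:2]1C` and `CCC[C:13]1=[CH:6][CH2:10][CH2:4][CH:1]=[C:2]1C`, for the methoxy, ethoxy, acetoxymethyl and propyl members. In the methoxy and ethoxy members an oxygen is the atom bonded to C13, and the two differ by one carbon in the chain on that oxygen. In the acetoxymethyl and propyl members a carbon is bonded to C13: a methylene bearing the ester oxygen in the one, the end of a chain of three carbons in the other.

How high is the barrier for each member, and do these two pairs stay together? Energies are given in electronic energy at ωB97M-V/def2-TZVP//B3LYP-D3(BJ)/def2-SVP in the gas phase and a barrier is counted from the separated molecules, unless something else is named. In rising order of the barrier in electronic energy above the separated molecules at ωB97M-V/def2-TZVP//B3LYP-D3(BJ)/def2-SVP in the gas phase: the acetoxymethyl member, 34.0 kcal/mol, and the propyl member, 34.3 kcal/mol, and the methoxy member, 34.5 kcal/mol, about the same; the ethoxy member, 35.9 kcal/mol. The calculation finds a range of 1.9 kcal/mol between the lowest and the highest value of the barrier in electronic energy above the separated molecules at ωB97M-V/def2-TZVP//B3LYP-D3(BJ)/def2-SVP in the gas phase in the series.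

Does another quantity change from member to member alongside the barrier? Take the energy of the whole reaction, from the two reactants to the benzene ring and ethene. In rising order of the reaction energy in electronic energy between the separate, relaxed molecules of the two sides at ωB97M-V/def2-TZVP//B3LYP-D3(BJ)/def2-SVP in the gas phase: the propyl member, -49.6 kcal/mol, and the acetoxymethyl member, -49.5 kcal/mol, and the ethoxy member, -49.0 kcal/mol, and the methoxy member, -48.9 kcal/mol, about the same.

Next comes the place of the saddle point along the path. How far have the four bonds come there? The bond orders are of Wiberg's kind, in the IAO basis, at B3LYP-D3(BJ)/def2-SVP. The transition state is early in all four members. In numbers, the four forming and breaking bonds have made 34% of their change in bond order on average at the transition state of the methoxy member, and the four forming and breaking bonds have made 34% of their change in bond order on average at the transition state of the ethoxy member. For the pair with carbon on the ring, the four forming and breaking bonds have made 34% of their change in bond order on average at the transition state of the acetoxymethyl member, and the four forming and breaking bonds have made 34% of their change in bond order on average at the transition state of the propyl member.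

What do the distances look like? Each moving hydrogen has two of them, one to its ring carbon and one to its ethyne carbon. The optimised geometry has 1.51 Å for H10-C11 and 1.52 Å for H4-C3 and 1.26 Å for H10-C10 and 1.25 Å for C4-H4 at the transition state of the methoxy member. Beside it stands 1.51 Å for H10-C11 and 1.52 Å for H4-C3 and 1.26 Å for H10-C10 and 1.25 Å for C4-H4 at the transition state of the ethoxy member. Then comes 1.51 Å for H10-C11 and 1.51 Å for H4-C3 and 1.26 Å for H10-C10 and 1.25 Å for C4-H4 at the transition state of the acetoxymethyl member, and with it 1.52 Å for H10-C11 and 1.52 Å for H4-C3 and 1.25 Å for H10-C10 and 1.25 Å for C4-H4 at the transition state of the propyl member.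

How evenly do the bonds change within one member? The pair with oxygen on C13 has a synchronicity of 0.98 at the transition state of the methoxy member and a synchronicity of 0.98 at the transition state of the ethoxy member. The pair with carbon on C13 has a synchronicity of 0.98 at the transition state of the acetoxymethyl member and a synchronicity of 0.98 at the transition state of the propyl member. Bond by bond, H10-C10 and C4-H4 are about equally far along at the transition state of the methoxy member, and H10-C11 and H4-C3 are about equally far along at the transition state of the methoxy member. H10-C10 and C4-H4 are about equally far along at the transition state of the ethoxy member, and at the transition state of the ethoxy member, H10-C11 and H4-C3 are about equally far along. H10-C11, H4-C3, H10-C10 and C4-H4 are about equally far along at the transition state of the acetoxymethyl member, and H10-C11, H4-C3, H10-C10 and C4-H4 are about equally far along at the transition state of the propyl member.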